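Before trusting any arrow, ask what the reacting atoms carry at the start. In `[H]/N=[C:3](/NCC)[C:1]#[N:6]` the calculation at B3LYP-D3(BJ)/def2-SVP, gas phase, gives C3 carrying an IAO charge of 0.23 e at the reactant end of the path and C1 carrying an IAO charge of 0.09 e. The cyano nitrogen comes out as N6 carrying an IAO charge of -0.20 e.

What has to happen? The whole change reads `[H]/N=[C:3](/NCC)[C:1]#[N:6]>>CCN[C:3](=N)[N+:6]#[C-:1]`. On the left of the arrow the cyano group is bound to C3 through its carbon, C1; on the right it is bound through its nitrogen, N6. So C3-C1 breaks and C3-N6 forms, while C1 and N6 stay joined to each other. C3 keeps its two other neighbours throughout: the imine nitrogen and the ethylamino group. While the change is under way, the three reacting atoms make up a ring of three.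

Does the cyano unit leave C3 altogether on the way, or does it stay held at both ends? That needs distances. As the reference, the reactant has C3-C1 measuring 1.46 Å, and the product shows C3-N6 measuring 1.41 Å at the product end of the path. The saddle point itself has C3-N6 at 1.86 Å and C3-C1 at 1.80 Å at the transition state.

Distances alone say nothing of how much bonding is left, so what do the bond orders give? Here the Wiberg bond order (IAO basis) of C3-C1 at the transition state, 0.48, is larger than that of C3-N6, 0.37. Against their end values, C3-C1 has come 54% of the way from its reactant to its product Wiberg bond order at the transition state, and C3-N6 has come 37% of the way from its reactant to its product Wiberg bond order.

Is this point really the turning of the group? The vibrational analysis yields a single imaginary frequency of 463i cm-1, and within that mode C3-N6 makes up 62% of the motion in the imaginary mode.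

Does charge move while the group is held at both ends? The calculation gives C3 carrying an IAO charge of 0.36 e at the transition state and C1 carrying an IAO charge of -0.11 e.

Where between the two minima does the structure lie? By the criterion of this calculation, this is a central transition state. Is there a hidden stop on the way? At this level the path runs in one stage.

Only now the energies. Where does the step end? The calculation gives a reaction energy of 15.4 kcal/mol in electronic energy between the minima at the two ends of the path. And what does the passage cost? This level of theory gives a barrier of 52.2 kcal/mol in electronic energy.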